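In `O=[C:2]=[CH:8]/[CH:6]=[C:3](/C1CCCC1)[CH:7]=[CH2:4]>>O=[C:2]1[CH2:4][CH:7]=[C:3](C2CCCC2)[CH:6]=[CH:8]1`, the bond to be made is C2-C4, which joins the ketene carbon C2, the atom that carries the oxygen, to the methylene end C4 of the chain. It is the one new bond, and no bond breaks outright. The rest is a change of bond order along the chain: C2-C8, C6-C3 and C7-C4 each drop to a single bond, while C8-C6 and C3-C7 each rise to a double bond. The cyclopentyl group stands on C3 on both sides of the arrow. The product as drawn is a six-membered ring that holds a ketone and carries the cyclopentyl group.

The step drawn here, read from left to right, is a six-electron ring closure of a dienylketene to a cyclohexa-2,4-dienone.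

Three matters stay open. How high does the saddle point stand between these two structures? From which starting point is its height counted? And how far does the figure move when the same geometries are taken to other levels, or placed in a continuum?

A figure of this kind needs a convention before it can be read. Energies are given in electronic energy at ωB97M-V/def2-TZVP//B3LYP-D3(BJ)/def2-SVP in the gas phase, unless something else is named, and a barrier is counted from the reactant at its lowest located minimum. The calculation assigns the step a barrier of 12.5 kcal/mol in electronic energy above the reactant at its lowest located minimum at ωB97M-V/def2-TZVP//B3LYP-D3(BJ)/def2-SVP in the gas phase.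

That figure is tied to its zero. The minimum at the reactant end of the path is a starting point of its own. Counted from there, the same saddle point has a barrier of 10.8 kcal/mol in electronic energy above the minimum at the reactant end of the path at ωB97M-V/def2-TZVP//B3LYP-D3(BJ)/def2-SVP in the gas phase. Both figures belong to one and the same saddle point.

Next comes the level of theory. With the saddle point and the minima on both sides kept as optimised at B3LYP-D3(BJ)/def2-SVP, the barrier in electronic energy above the reactant at its lowest located minimum in the gas phase comes to 9.4 kcal/mol at B3LYP-D3(BJ)/def2-SVP, 8.7 kcal/mol at B3LYP-D3(BJ)/6-31G(d), 10.7 kcal/mol at B3LYP-D3(BJ)/def2-TZVP, 11.6 kcal/mol at M06-2X/6-31G(d) and 12.5 kcal/mol at ωB97M-V/def2-TZVP. Three of these levels can be set against the level of the geometry, one at a time. In the first comparison, in electronic energy in the gas phase, the change from B3LYP-D3(BJ)/def2-SVP to B3LYP-D3(BJ)/6-31G(d)//B3LYP-D3(BJ)/def2-SVP moves the barrier, counted from the reactant at its lowest located minimum, by 0.7 kcal/mol, which counts as about the same. In the second, in electronic energy in the gas phase, the change from B3LYP-D3(BJ)/def2-SVP to B3LYP-D3(BJ)/def2-TZVP//B3LYP-D3(BJ)/def2-SVP raises the barrier, counted from the reactant at its lowest located minimum, by 1.3 kcal/mol. In the third, in electronic energy in the gas phase, the change from B3LYP-D3(BJ)/def2-SVP to M06-2X/6-31G(d)//B3LYP-D3(BJ)/def2-SVP raises the barrier, counted from the reactant at its lowest located minimum, by 2.1 kcal/mol.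

Last comes the medium. Four continuum calculations remain, two for each of two solvents. For the first solvent, going from the gas phase to a conductor-like polarizable continuum model of acetonitrile at B3LYP-D3(BJ)/def2-SVP, in electronic energy, moves the barrier, counted from the reactant at its lowest located minimum, by 0.0 kcal/mol, which counts as about the same, and going from the gas phase to the SMD (solvation model based on density) continuum model of acetonitrile at B3LYP-D3(BJ)/def2-SVP, in electronic energy, moves the barrier, counted from the reactant at its lowest located minimum, by 0.6 kcal/mol, which counts as about the same. For the second, going from the gas phase to a conductor-like polarizable continuum model of toluene at B3LYP-D3(BJ)/def2-SVP, in electronic energy, moves the barrier, counted from the reactant at its lowest located minimum, by 0.0 kcal/mol, which counts as about the same, and going from the gas phase to the SMD (solvation model based on density) continuum model of toluene at B3LYP-D3(BJ)/def2-SVP, in electronic energy, moves the barrier, counted from the reactant at its lowest located minimum, by 0.8 kcal/mol, which counts as about the same.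

What remains is where the step leads, and that is `O=C1C=CC(C2CCCC2)=CC1`. The step ends with a -30.2 kcal/mol reaction energy in electronic energy between the minima at the two ends of the path at ωB97M-V/def2-TZVP//B3LYP-D3(BJ)/def2-SVP in the gas phase. The calculation also returns a -30.0 kcal/mol reaction energy in electronic energy between the minima at the two ends of the path at B3LYP-D3(BJ)/def2-SVP in the gas phase.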